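`c1ccc(C/[N:7]=[CH:3]/[CH:4]=[CH:9]\[O:5][SiH3:2])cc1`

A silyl group, Si2 with its three hydrogens, sits on the oxygen end of a conjugated chain, and a benzyl group sits on the nitrogen end, as the reaction drawn here displays: `c1ccc(C/[N:7]=[CH:3]/[CH:4]=[CH:9]\[O:5][SiH3:2])cc1>>c1ccc(C[N:7]([SiH3:2])/[CH:3]=[CH:4]\[CH:9]=[O:5])cc1`. As drawn, from left to right, this step is a 1,5-shift of a silyl group from oxygen to nitrogen. The reactant `[SiH3:2][O:5]/[CH:9]=[CH:4]\[CH:3]=[N:7]\Cc1ccccc1` is at once an imine and a silyl enol ether. Its backbone is a chain of five atoms, N7, C3, C4, C9 and O5: N7 is double-bonded to C3, C3 is singly bonded to C4, C4 is double-bonded to C9, and C9 is singly bonded to O5. Each of the three carbons C3, C4 and C9 carries one hydrogen and no other substituent. N7 carries the benzyl group, whose methylene carbon links it to the phenyl ring. As drawn, C3 and O5 stand cis across the C4-C9 double bond, and C4 and the benzyl group stand trans across the N7-C3 double bond. Two bonds to silicon are involved: N7-Si2 forms and O5-Si2 breaks. Four bonds of the chain change their order: C3-C4 rises to a double bond, C9-O5 rises to a double bond, N7-C3 drops to a single bond and C4-C9 drops to a single bond. The product `[O:5]=[CH:9]/[CH:4]=[CH:3]\[N:7]([SiH3:2])Cc1ccccc1` has a new aldehyde group at C9, and N7 now bears Si2, the benzyl group and C3, with N7 and C9 cis across the new C3-C4 double bond. Counted from the reactant at its lowest located minimum: electronic energies, gas phase, geometries from B3LYP-D3(BJ)/def2-SVP throughout. At M06-2X/def2-TZVP this step's barrier is 2.9 kcal/mol, at ωB97M-V/def2-TZVP 2.4 kcal/mol: a move by -0.5 kcal/mol. In its class, 49 steps computed alike, the same change comes to -1.2 kcal/mol in the median and to between -1.9 kcal/mol and -0.6 kcal/mol in eight of ten: this step lies over the upper end of that span. A next step of this class computed alike: its barrier at M06-2X/def2-TZVP plus the class's median, give or take 0.7 kcal/mol, is what to expect at ωB97M-V/def2-TZVP: it held in eight of ten or more of these steps. This step's own sum, 1.7 kcal/mol, misses its barrier at ωB97M-V/def2-TZVP by 0.7 kcal/mol: within the allowance; the allowance is the longer of the span's two sides, so a step beyond the span's nearer end can still lie within the allowance; taken as it is, the barrier at M06-2X/def2-TZVP misses that at ωB97M-V/def2-TZVP by 0.5 kcal/mol; this step is itself among the 49 steps counted.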